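`Fc1cccc([C:4]([CH:8]=[C:10]=[O:1])=[O:3])c1.C[C:9]#[CH:7]>>C[c:9]1[c:10](=[O:1])[cH:8][c:4](-c2cccc(F)c2)[o:3][cH:7]1`

`C1CCC([C:4]([CH:8]=[C:10]=[O:1])=[O:3])C1.C[C:9]#[CH:7]>>C[c:9]1[c:10](=[O:1])[cH:8][c:4](C2CCCC2)[o:3][cH:7]1`

As drawn, from left to right, either reaction is a [4+2] cycloaddition of an alpha-oxoketene with an alkyne to a 4H-pyran-4-one.

Only one thing differs between the two drawings: the group on C4, an aromatic ring carrying fluorine in the 3-fluorophenyl member and a saturated five-membered carbon ring in the cyclopentyl member. Everything else is the same, so one description does for both.

Ketene partner: C4 is a ketone carbon, double-bonded to O3 and single-bonded to C8, which carries one hydrogen. C8 is double-bonded to C10, and C10 is double-bonded to O1. The other partner is propyne in both members: C7 is the terminal carbon with its hydrogen, C9 the inner carbon with the methyl group, and the triple bond joins them.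

Two bonds form: O3-C7 and C10-C9. No bond breaks as drawn. Around the new ring, O3-C4 drops to a single bond, C4-C8 rises to a double bond, C8-C10 drops to a single bond, and C7-C9 goes from triple to double.

Where the change sits: C4 is an end of neither new bond, but it is bonded directly to O3, an end of O3-C7. In the 3-fluorophenyl member, fluorine stands meta to the ring carbon attached to C4.

Each product is a six-membered ring with one ring oxygen and a ring carbonyl. Reading round it: O3, C4, C8, C10, C9, C7. O1 sits on C10, the methyl group on C9, and the varied group on C4, next to the ring oxygen.

Gaps of 1.0 kcal/mol or less are left uncalled; the numbers compared are electronic energies in the gas phase; both levels use one set of geometries, optimised at B3LYP-D3(BJ)/def2-SVP; a barrier means, for both members, the height above the separated molecules.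

The 3-fluorophenyl member comes to a barrier of 16.3 kcal/mol at B3LYP-D3(BJ)/def2-SVP, the cyclopentyl member to one of 18.1 kcal/mol; between the two lies a gap of 1.8 kcal/mol, the 3-fluorophenyl member being the lower.

The 3-fluorophenyl member's barrier stands at 20.1 kcal/mol and the cyclopentyl member's at 21.9 kcal/mol at B3LYP-D3(BJ)/def2-TZVP; between the two lies a gap of 1.8 kcal/mol, the 3-fluorophenyl member being the lower.

Between B3LYP-D3(BJ)/def2-SVP and B3LYP-D3(BJ)/def2-TZVP the two barriers move by +3.8 kcal/mol (the 3-fluorophenyl member) and +3.8 kcal/mol (the cyclopentyl member); the gap, the cyclopentyl member's barrier less the 3-fluorophenyl member's, stays at +1.8 kcal/mol: unchanged to the tenth.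

Across 299 counted pairs of 216 reactions in this class, barriers move by 3.6 kcal/mol in the median, gaps by 0.3 kcal/mol, each taken without its sign; in eight of ten pairs the gap moves by 0.6 kcal/mol at most; of the 196 pairs whose gap is called at B3LYP-D3(BJ)/def2-SVP, the order at B3LYP-D3(BJ)/def2-TZVP is the same in 179, the reverse in none and too close to call in 17; this pair is among those counted.

Should a further pair of this class come up, carry the gap over from B3LYP-D3(BJ)/def2-SVP to B3LYP-D3(BJ)/def2-TZVP unchanged and allow 0.6 kcal/mol, which covers eight cases of ten; the barriers themselves move at least twice as far: 3.6 kcal/mol in the median against 0.3 kcal/mol; these numbers are on the change of level alone, not on how true either level is.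

Worked on this pair: a move of 0.0 kcal/mol, within the allowance of 0.6 kcal/mol; the 3-fluorophenyl member has the lower barrier at B3LYP-D3(BJ)/def2-SVP and at B3LYP-D3(BJ)/def2-TZVP alike: the order holds.

How often such an estimate holds was counted on some computed cases of the class; for further cases it may hold less often.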